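Question: for `c1coc(-[c:7]2nc[cH:9][n:6][n:8]2)n1.Clc1cccc([C:1]#[CH:4])c1>>Clc1cccc(-[c:1]2[c:7](-c3ncco3)nc[cH:9][cH:4]2)c1.[N:8]#[N:6]`, how high is the barrier, where does the transition state lie, and in what sequence do the bonds change?

Answer: C9-C4 and C7-C1 have to form, and C9-N6 and N8-C7 have to break. In the ring of `[cH:9]1cn[c:7](-c2ncco2)[n:8][n:6]1`, C7 carries the oxygen-containing ring, C9 carries a hydrogen, and N6 and N8 are bonded to each other. In `[CH:4]#[C:1]c1cccc(Cl)c1`, C1 carries the chlorinated benzene ring and C4 carries a hydrogen. C9-C4 therefore joins the two carbons that bear hydrogen, and C7-C1 joins the two carbons that bear rings. C9-N6 and N8-C7 are the bonds that hold N6 and N8 in the ring of `[cH:9]1cn[c:7](-c2ncco2)[n:8][n:6]1`. The ring of `Clc1cccc(-[c:1]2[cH:4][cH:9]cn[c:7]2-c2ncco2)c1` holds C7, C1, C4 and C9, and N6 and N8 leave as `N#N`. As drawn, from left to right, this step is a Diels-Alder reaction of a triazine or pyridazine with an alkyne in which dinitrogen leaves in the same kinetic step. From the saddle point the path followed at this level leads down to the aromatic ring and dinitrogen and passes the bicyclic adduct's geometry without stopping at a minimum.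

The structures name the bonds involved; they leave open the height of the barrier, the place of the transition state and the sequence of the changes. Two conventions apply from here on. Throughout, read every energy as electronic energy at B3LYP-D3(BJ)/def2-SVP in the gas phase unless the sentence names something else, and every barrier as measured from the complex of the two partners. Here charges are IAO charges and bond orders are Wiberg bond orders in the IAO basis.

The atoms to watch are C9, C4, C7 and C1: the point at 15% of the stretch of the path in which the bonds change has an electronic energy at B3LYP-D3(BJ)/def2-SVP in the gas phase of 24.1 kcal/mol above the complex of the two partners, with 1.90 Å for C9-C4 (bond order 0.51), 2.64 Å for C7-C1 (0.16), 1.40 Å for C9-N6 (1.18), 1.37 Å for N8-C7 (1.26).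

Where does the transition state lie? Judged by how far the bond changes have come at the transition state, 20% on average (under 40% early, over 60% late), the transition state is early; the per cent of the stretch says where it lies on the way, which is another measure. On the stretch itself, 15% of the stretch of the path in which the bonds change lies before the transition state.

How high is the climb? It comes out as a 24.1 kcal/mol barrier in electronic energy above the complex of the two partners at B3LYP-D3(BJ)/def2-SVP in the gas phase, and beside it stands a 29.8 kcal/mol barrier in electronic energy above the complex of the two partners at ωB97M-V/def2-TZVP//B3LYP-D3(BJ)/def2-SVP in the gas phase.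

Do the bonds change together or one after the other? Along the path C7-C1 lags behind C9-C4. For the two new bonds, C9-C4 reaches half of its change at 21% of the stretch of the path in which the bonds change, and C7-C1 reaches half of its change at 41% of that stretch.

Which of the two new bonds has come further at the transition state? At the transition state, C7-C1 is less advanced than C9-C4.

What of C9-N6 and N8-C7, the two bonds that break? Along the path C9-N6 and N8-C7 change together. For this pair, C9-N6 reaches half of its change at 69% of the stretch of the path in which the bonds change, and N8-C7 reaches half of its change at 70% of that stretch. The path runs in two stages through a single transition state, with no minimum between them.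

Now C9-N6 and N8-C7 are the bonds to look at: the point at 76% of the stretch of the path in which the bonds change has an electronic energy at B3LYP-D3(BJ)/def2-SVP in the gas phase of 14.9 kcal/mol below the complex of the two partners, with 1.46 Å for C9-C4 (bond order 1.14), 1.49 Å for C7-C1 (1.05), 1.80 Å for C9-N6 (0.56), 1.80 Å for N8-C7 (0.55).

At 76% of that stretch the path is not yet at its end: the energy there lies 76.0 kcal/mol above the minimum at the product end of the path. The step has a reaction energy of -90.9 kcal/mol in electronic energy between the minima at the two ends of the path at B3LYP-D3(BJ)/def2-SVP in the gas phase.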